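Bonds to make in `c1ccc([N+:6](=[CH2:7])[O-:2])cc1.CO[C:9]#[CH:1]>>CO[C:9]1=[CH:1][CH2:7][N:6](c2ccccc2)[O:2]1`: C7-C1 and O2-C9, two new sigma bonds, each joining one molecule to the other. As drawn, from left to right, this step is a 1,3-dipolar cycloaddition of a nitrone to an alkyne.

On the left stands the nitrone. N6 carries a formal positive charge and a phenyl ring, O2 carries a formal negative charge, and C7 is a methylene carbon double-bonded to N6. Its partner is methoxyethyne: C1 is the end carbon of the triple bond, with one hydrogen, and C9 is the other alkyne carbon, with the methoxy group on it.

On the right stands one neutral molecule, a dihydroisoxazole, and every atom of both molecules on the left appears in it. No sigma bond is drawn as broken; the bonds that go are pi bonds. C7-N6 drops to a single bond, and C7 is now a methylene carbon joined to N6 and C1. C1-C9 drops to a double bond, and that double bond lies in the new ring. The ring has five members: one oxygen, one nitrogen and three carbons. In the product C9 carries two oxygens, O2 and the methoxy oxygen, and C1 is a ring carbon with one hydrogen. The formal charges on N6 and O2 are gone from the drawing.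

The two reaction energies told here are taken between the separate, relaxed molecules of the two sides, as the product side's energy less the reactant side's; the class is one in which two molecules become one; energies, geometries and harmonic frequencies alike come from B3LYP-D3(BJ)/def2-SVP, gas phase; each species counts as an ideal gas at 1 atm, 298.15 K. A correction of +17.3 kcal/mol leads from this step's reaction energy of -64.3 kcal/mol in electronic energy to -47.0 kcal/mol in free energy. By itself the entropy term is +13.9 kcal/mol: of two molecules' translation and rotation only one molecule's is left in the product; the rest of the correction, +3.4 kcal/mol, is zero-point energy and thermal enthalpy. Over all 22,021 computed steps in which two molecules become one, whatever their class, none larger than 28 non-hydrogen atoms, the corrections have their median at +18.1 kcal/mol; +16.1 kcal/mol to +19.7 kcal/mol holds four in five; a step of an unknown class can go by this: add 18.1 kcal/mol to its electronic reaction energy, give or take 2.0 kcal/mol. The margin is too narrow for some kinds of joining, though, whose correction is only about 15 kcal/mol. +16.9 kcal/mol is the median correction of 422 counted steps of this one class; four in five of them lie from +15.4 kcal/mol to +18.3 kcal/mol; this step's own correction lies inside that range. The finer rule puts the reaction energy in free energy of a further step of the class at its electronic reaction energy plus 16.9 kcal/mol, margin 1.5 kcal/mol, that range's farthest reach from its median; the two margins come from how far the corrections scatter; the error of the level itself is in neither. On this step the coarser rule gives -46.2 kcal/mol against -47.0 kcal/mol computed: 0.8 kcal/mol apart, inside the coarser rule's margin of 2.0 kcal/mol. By the class's median, -64.3 kcal/mol plus 16.9 kcal/mol, the estimate for this step is -47.4 kcal/mol: a gap of 0.4 kcal/mol to the computed -47.0 kcal/mol, inside the class's margin of 1.5 kcal/mol; of the two the class's rule lands nearer.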